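Take the step `Oc1ccc(cc1)[C@H]1[C@@H](c2cc(OC)c(OC)cc2OC1)[OH:9].C1CCN(c2cc[n+:3](cc2)[C:7](C(C)C)=O)C1.C(=O)([O-:6])C>>[C@@H]1(c2ccc(O)cc2)COc2c(cc(OC)c(c2)OC)[C@H]1[O:9][C:7](C(C)C)=O.C([OH:6])(=O)C.c1c[n:3]ccc1N1CCCC1`: what is left of C7-N3 at the transition state?

As drawn, the step is an acyl transfer from an acyl pyridinium ion to an alcohol, with a carboxylate taking the proton.

What sits on the reacting atoms? C7 is a carbonyl carbon: it carries the isopropyl part of the isobutyryl group and is bonded to N3, the formally positive nitrogen of the pyridinium ring. Opposite N3 in that ring stands a pyrrolidine ring. O9 is the hydroxyl oxygen on a saturated ring carbon of the substrate, and it bears H9. The next ring carbon carries a hydroxyphenyl group, whose own hydroxyl has no label. O6 is the formally negative oxygen of the acetate.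

Which bonds must change? O9-C7 forms and H9-O6 forms; C7-N3 breaks and O9-H9 breaks. That opens two questions for you. Where does H9 stand between O9 and O6 at the transition state? And how much bonding does C7 have to each of its two partners there?

Begin with the distances. The saddle point shows O9-C7 of length 1.99 Å and H9-O6 at 1.19 Å and C7-N3 at 1.53 Å and O9-H9 at 1.22 Å. Now set the reactant picture beside it: the calculation shows a C7-N3 length of 1.47 Å in the path's first minimum and O9-H9 at 0.99 Å at the reactant end of the path. The product picture has O9-C7 at 1.36 Å at the end of the path and H9-O6 at 0.98 Å in the path's last minimum.

Distances are one measure; what about the bonding itself? Here the bond orders are Wiberg values, by GFN2-xTB. Around H9 you find a bond order of 0.37 for O9-H9 at the saddle beside a bond order of 0.45 for H9-O6. Around C7 you find a bond order of 0.29 for O9-C7 beside a bond order of 0.82 for C7-N3.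

Now to the energy: values are gas-phase electronic energy, counted from the minimum on the reactant side; at the reactant end the molecules lie together as a single complex. Energies and geometries were taken from OrbMol v2, which is a neural network potential. The potential aims to copy ωB97M-V/def2-TZVPD. A small network taught on like steps at the potential's target DFT level adjusted the electronic energies and left the geometries unchanged.

How high is the climb? The computation finds a barrier of 9.1 kcal/mol. And where does the step finish? For the step as drawn, the computed result is an energy of reaction of -17.4 kcal/mol between the two end minima, with the products still together as one complex. The start is one located arrangement of the partners, in one conformer, which need not be the lowest. Zero-point energy is left out of the electronic energies, while a hydrogen moves in this step. At the end of this path the pyridine has left the carbon; a shallow tetrahedral adduct on the way is not ruled out at the reference level.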